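`[CH:4]#[N+:7][S-:8].CC(C)[C:6]1=[CH:3]CCC1>>CC(C)[C@@:6]12CCC[C@@H:3]1[S:8][N:7]=[CH:4]2`

`[CH:4]#[N+:7][S-:8].c1ccc([C:6]2=[CH:3]CCC2)nc1>>c1ccc([C@:6]23CCC[C@H:3]2[S:8][N:7]=[CH:4]3)nc1`

Read from left to right, both reactions drawn here are of one class: each is a 1,3-dipolar cycloaddition of a nitrile sulfide to an alkene.

The single change between the two structures is the group on C6: an isopropyl group in the isopropyl member, a 2-pyridyl group in the 2-pyridyl member. The isopropyl group is joined to C6 through the carbon that bears its two methyl groups. The 2-pyridyl group is a six-membered ring with one nitrogen, joined to C6 through the ring carbon next to that nitrogen. All else is shared. One partner is the nitrile sulfide, a chain of C4, N7 and S8: C4 carries one hydrogen and a triple bond to N7, N7 has the formal positive charge and S8 the formal negative charge. The other partner is a cyclopentene with its double bond between C6 and C3, and C3 carries one hydrogen. Two bonds form, C4-C6 and S8-C3. C6-C3 drops to a single bond, and C4-N7 is a double bond in the product. No atom leaves. The changed group sits on C6, an atom that gains a bond. Each product has the carbon ring fused along C6-C3 to a new five-membered ring of C6, C4, N7, S8 and C3.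

A barrier means, for both members, the height above the separated molecules; gaps of 1.0 kcal/mol or less are left uncalled; the numbers compared are electronic energies at B3LYP-D3(BJ)/def2-SVP; no structure is optimised anew in the solvent model: the geometries are the gas-phase ones.

In the gas phase the calculation gives 4.1 kcal/mol for the isopropyl member and 2.1 kcal/mol for the 2-pyridyl member; between the two lies a gap of 2.0 kcal/mol, the 2-pyridyl member being the lower.

The barriers in a conductor-like polarizable continuum model of toluene are 5.2 kcal/mol for the isopropyl member and 3.8 kcal/mol for the 2-pyridyl member, a gap of 1.4 kcal/mol with the 2-pyridyl member as the lower.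

With the change of medium the isopropyl member's barrier moves by +1.1 kcal/mol and the 2-pyridyl member's by +1.7 kcal/mol; the 2-pyridyl member's barrier less the isopropyl member's makes a gap of -2.0 kcal/mol before the change and of -1.4 kcal/mol after, a move of 0.6 kcal/mol.

Taking the counted pairs of the class together, 522 pairs of 364 reactions, a barrier's move has a median size of 1.5 kcal/mol, a gap's move one of 0.3 kcal/mol, and eight of ten gaps move by no more than 0.6 kcal/mol; 284 of the pairs have a gap that is called in the gas phase: in the conductor-like model of toluene the order is kept in 258 of these, turned round in none and too close to call in 26; the count holds this pair too.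

As for a further pair of this class, the gap in the conductor-like model of toluene is estimated as the gap in the gas phase, plus or minus 0.6 kcal/mol in eight cases of ten; a barrier by itself moves by 1.5 kcal/mol in the median, at least twice as far as a gap (0.3 kcal/mol); what is counted is how the change of medium carries through a pair, not the error of the continuum model.

The gap of this pair moves by 0.6 kcal/mol, which lies within the 0.6 kcal/mol of eight in ten; the 2-pyridyl member has the lower barrier in the gas phase and in the conductor-like model of toluene alike: the order holds.

How often such an estimate holds was counted on some computed cases of the class; for further cases it may hold less often.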